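As drawn, the reactant `CNC(=O)/[CH:6]=[CH:1]\[O:5][CH2:8]/[CH:3]=[CH:9]/C` is an allyl vinyl ether. The oxygen O5 links the vinyl carbon C1 to the methylene carbon C8. The N-methyl amide group sits on C6, the outer carbon of the vinyl part, and a methyl group sits on C9, the outer carbon of the allyl part. On the way to the product `CNC(=O)[C@@H:6]([C@H:9](C)[CH:3]=[CH2:8])[CH:1]=[O:5]`, C6-C9 forms and O5-C8 breaks. C1-O5 rises to a double bond, giving an aldehyde, and C8-C3 rises to a double bond, giving a terminal vinyl group. C6-C1 drops to a single bond, and C3-C9 drops to a single bond as well. C6 and C9 become neighbouring stereocentres. The reacting atoms form a ring of six atoms at the transition state, here in its boat shape, with the amide carbonyl group s-trans to the reacting C6-C1 double bond.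

From the structures alone, the forecaster expected a single barrier with no intermediate. The forecaster reasoned that the amide group on C6 would stabilise negative character building on the oxygen-bearing fragment, and that this should ease the shift relative to an unsubstituted ether. The methyl group on C9 was expected to help slightly. Against this, the forecaster argued that the conjugation between O5 and the amide carbonyl would have to be given up on the way. The forecaster thought the boat would cost several units of energy beyond a chair. For the reaction energy, the forecaster judged that the new carbonyl should make the step strongly favourable, tempered in the forecaster's view by the lost conjugation and the monosubstituted alkene.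

A convention is needed before any value is quoted: energies are given in electronic energy at ωB97M-V/def2-TZVP//B3LYP-D3(BJ)/def2-SVP in the gas phase, unless something else is named, and a barrier is counted from the reactant at its lowest located minimum. For this saddle point the calculation finds a barrier in electronic energy above the reactant at its lowest located minimum at ωB97M-V/def2-TZVP//B3LYP-D3(BJ)/def2-SVP in the gas phase that comes to 30.6 kcal/mol. On the height of the barrier, the blind forecast of 31.0 kcal/mol for the barrier in electronic energy above the reactant at its lowest located minimum at ωB97M-V/def2-TZVP//B3LYP-D3(BJ)/def2-SVP in the gas phase came out 0.4 kcal/mol too high, which counts as a hit. The blind forecast of -16.0 kcal/mol for the reaction energy in electronic energy between the separate, relaxed molecules of the two sides at ωB97M-V/def2-TZVP//B3LYP-D3(BJ)/def2-SVP in the gas phase came out 0.7 kcal/mol too low, which counts as a hit.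

The count can also start elsewhere, and the same saddle point then shows a barrier in electronic energy above the minimum at the reactant end of the path at ωB97M-V/def2-TZVP//B3LYP-D3(BJ)/def2-SVP in the gas phase that comes to 26.8 kcal/mol. With the geometries kept and the level varied, the barrier in electronic energy above the reactant at its lowest located minimum in the gas phase, always with the saddle point and the minima on both sides as optimised at B3LYP-D3(BJ)/def2-SVP, comes to 24.2 kcal/mol at B3LYP-D3(BJ)/def2-SVP, 23.0 kcal/mol at B3LYP-D3(BJ)/def2-TZVP, 29.3 kcal/mol at ωB97X-D/6-311+G(d,p), 30.6 kcal/mol at ωB97X-D/def2-TZVP and 30.6 kcal/mol at ωB97M-V/def2-TZVP. Relative to the geometry's own level, set against B3LYP-D3(BJ)/def2-SVP, B3LYP-D3(BJ)/def2-TZVP//B3LYP-D3(BJ)/def2-SVP lowers the barrier, counted from the reactant at its lowest located minimum, by 1.2 kcal/mol, both in electronic energy in the gas phase. For the first range-separated variant, set against B3LYP-D3(BJ)/def2-SVP, ωB97X-D/6-311+G(d,p)//B3LYP-D3(BJ)/def2-SVP raises the barrier, counted from the reactant at its lowest located minimum, by 5.1 kcal/mol, both in electronic energy in the gas phase. With the other basis, set against B3LYP-D3(BJ)/def2-SVP, ωB97X-D/def2-TZVP//B3LYP-D3(BJ)/def2-SVP raises the barrier, counted from the reactant at its lowest located minimum, by 6.4 kcal/mol, both in electronic energy in the gas phase. The continuum models come at the end: going from the gas phase to the SMD (solvation model based on density) continuum model of toluene at B3LYP-D3(BJ)/def2-SVP, in electronic energy, moves the barrier, counted from the reactant at its lowest located minimum, by 0.7 kcal/mol, which counts as about the same. In the polar medium, going from the gas phase to the SMD (solvation model based on density) continuum model of acetonitrile at B3LYP-D3(BJ)/def2-SVP, in electronic energy, raises the barrier, counted from the reactant at its lowest located minimum, by 1.1 kcal/mol.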